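`[F:6][C:9][F:4].CC[C:1]#[C:8]c1cccc([N+](=O)[O-])c1`

C9-C1, C9-C8 and C1-C8 are the bonds to look at in this step: `[F:6][C:9][F:4].CC[C:1]#[C:8]c1cccc([N+](=O)[O-])c1>>CC[C:1]1=[C:8](c2cccc([N+](=O)[O-])c2)[C@:9]1([F:6])[F:4]`.

As drawn, from left to right, this step is an addition of a singlet carbene to an alkyne (a cyclopropene forms).

Which molecules stand on the left? One is `[F:6][C:9][F:4]`, difluorocarbene: a single carbon atom, C9, that bears two fluorine atoms, F6 and F4, and has just these two bonds as drawn. The other is `CC[C:1]#[C:8]c1cccc([N+](=O)[O-])c1`, an internal alkyne, whose triple bond joins C1 and C8.

What sits at the two alkyne carbons? C1 carries an ethyl group. C8 carries a benzene ring, and that ring bears a nitro group meta to the ring carbon attached to C8. The nitro group has the drawing's one pair of formal charges, plus on nitrogen and minus on one oxygen, and each molecule is neutral overall.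

What stands on the right? One molecule, `CCC1=C(c2cccc([N+](=O)[O-])c2)C1(F)F`, a cyclopropene with a three-membered ring of carbon atoms.

Which bonds are new? C9-C1 forms and C9-C8 forms, in the same step, and both start from the one carbon atom C9.

Which bonds are gone? No bond is drawn as breaking. C1-C8 links the same two atoms on both sides, as a triple bond on the left and as the ring double bond on the right.

Does anything leave? The product holds every atom of both reactants, and no by-product is drawn.

Each reaction energy is the difference between the separate, relaxed molecules of the two sides: what the product side has, less what the reactant side has; the geometries, the harmonic frequencies and the energies all come from one level, B3LYP-D3(BJ)/def2-SVP in the gas phase; in this class two molecules become one.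

This step's reaction energy is -57.3 kcal/mol in electronic energy and -53.6 kcal/mol with zero-point energy: a correction of +3.7 kcal/mol.

Every vibration keeps some energy even at absolute zero, its zero-point energy; one molecule made from two has more vibrations than the two had together.

Whatever the class, over 22,029 computed steps in which two molecules become one, the largest with 28 non-hydrogen atoms, the middle one of the corrections is +4.5 kcal/mol; four in five stay between +3.4 kcal/mol and +5.6 kcal/mol; where no class is known, add 4.5 kcal/mol to the electronic reaction energy and keep a margin of 1.1 kcal/mol. That count is mostly of cycloadditions, though, and a whole class of any kind can lie outside its margin.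

Narrowed to this class (239 counted steps) the median correction is +3.7 kcal/mol and four in five fall between +3.4 kcal/mol and +3.9 kcal/mol; the step told here stands inside that range.

The reaction energy with zero-point energy of a further step of this class is estimated by its electronic reaction energy plus 3.7 kcal/mol, the margin being 0.3 kcal/mol (how far that range reaches from its median); neither margin says how accurate a reaction energy is at this level: each measures the spread of the correction.

Worked on this step, the rule by the count of molecules gives -52.8 kcal/mol; computed: -53.6 kcal/mol; 0.8 kcal/mol apart, inside the count's margin of 1.1 kcal/mol.

With the class's median, -57.3 kcal/mol plus 3.7 kcal/mol, the estimate for this step, -53.6 kcal/mol, meets the computed value to the tenth; the nearer estimate is the class's.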